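A ketone with an alkene carbon right beside its carbonyl group meets formamide, whose carbonyl carbon carries a hydrogen and an amino group: `C=[C:9](C)[C:5](C)=O.N[CH:6]=O>>C[C:5](=O)[C:6](N)=O.C=[CH:9]C`. The bonds that change in this step: a carbon-carbon bond forms, a carbon-hydrogen bond forms, a carbon-carbon bond breaks and a carbon-hydrogen bond breaks; the members of its class, steps that start from two molecules, drawn from a public data set and recomputed here, share this pattern. The class takes in which changing bonds share an atom and leaves out all else in a structure; in size the members go up to 10 non-hydrogen atoms.

In the ketone, C5 is the carbonyl carbon, bonded to its oxygen, a methyl group and C9. C9 is the inner carbon of the alkene: it bears a methyl group and the double bond to a terminal methylene group. In formamide, C6 is the carbonyl carbon, bonded to its oxygen, the amino group and the hydrogen H6. Neither molecule has a ring or a formal charge as drawn. Within the ketone, the single bond C5-C9 breaks, and within formamide, C6-H6 breaks. C5-C6 forms between the two carbonyl carbons and gives a keto amide in which C6 bears its oxygen, the amino group and C5, with the two carbonyl groups side by side. C9-H6 forms at the alkene carbon and gives propene. At the saddle point, C5, C6, H6 and C9 make up a ring of four atoms.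

The geometries come from B3LYP-D3(BJ)/def2-SVP; the barriers, electronic energies in the gas phase, count from the separated molecules. At B3LYP-D3(BJ)/def2-SVP this step's barrier is 71.4 kcal/mol, at ωB97M-V/def2-TZVP 76.9 kcal/mol: a move by +5.5 kcal/mol. The class's own record, 86 steps computed alike: a median move of +5.7 kcal/mol, eight of ten from +4.0 kcal/mol to +8.3 kcal/mol: this step lies inside that span. The barrier at ωB97M-V/def2-TZVP of a next step computed alike is estimated by its barrier at B3LYP-D3(BJ)/def2-SVP with the class's median added, give or take 2.6 kcal/mol: in the class itself that held for eight of ten or more of the steps. Taken as it is, this step's barrier at B3LYP-D3(BJ)/def2-SVP misses the one at ωB97M-V/def2-TZVP by 5.5 kcal/mol; once the median is added the distance is 0.2 kcal/mol (the sum: 77.1 kcal/mol): within the allowance. This step belongs to the 86 steps counted.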